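You ask: how high is the barrier of this step, and which of the many numbers quoted for it is the barrier?

Let us begin with the drawing, `C[C:6](C)([C:1](=[O:4])[O-:7])[C:8](c1cccc(C(F)(F)F)c1)=[O:3]>>C[C:6](C)=[C:8](c1cccc(C(F)(F)F)c1)[O-:3].[C:1](=[O:4])=[O:7]`. C6 carries two methyl groups and two carbonyl-type neighbours. One neighbour is C1, the carboxylate carbon with O4 and O7. The other is the ketone carbon C8, which holds O3 and an aryl ring with a trifluoromethyl group in the meta position. As drawn, C1-C6 breaks and C1 leaves with both of its oxygens as carbon dioxide. C6-C8 and C1-O7 rise to double bonds, C8-O3 drops to a single bond, and the negative charge ends on O3.

As drawn, from left to right, this step is a loss of carbon dioxide from a beta-keto carboxylate.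

From these structures the forecaster reasoned that the enolate formed would decide both the barrier and the reaction energy. It thought the aryl ring and its trifluoromethyl group would stabilise that charged product. The forecaster argued that the transition state should already carry much of this enolate character, and that the barrier should benefit from the same factors. It also reasoned that breaking a carbon-carbon bond with nothing formed in compensation would keep the barrier up. The forecaster expected a reaction that releases energy, because the stabilised enolate should outweigh the cost of the lost bond.

Before any energy, we need to fix the convention: unless something else is named, barriers are counted from the reactant at its lowest located minimum and given in electronic energy, in a conductor-like polarizable continuum model of water, at ωB97M-V/def2-TZVP//B3LYP-D3(BJ)/ma-def2-SVP (with p functions on hydrogen); the geometries were optimised in that medium too.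

The saddle point then stands at a barrier of 25.0 kcal/mol at ωB97M-V/def2-TZVP//B3LYP-D3(BJ)/ma-def2-SVP (with p functions on hydrogen) in a conductor-like polarizable continuum model of water, in electronic energy, above the reactant at its lowest located minimum. The blind forecast of 22.0 kcal/mol for the barrier in electronic energy above the reactant at its lowest located minimum at ωB97M-V/def2-TZVP//B3LYP-D3(BJ)/ma-def2-SVP (with p functions on hydrogen) in a conductor-like polarizable continuum model of water proved 3.0 kcal/mol too low.

Now keep that saddle point in view, because every barrier below belongs to the same structure and only the accounting changes. Zero-point energy is the energy of vibration that a molecule keeps even in its lowest state. With that term included, the step shows a barrier of 22.4 kcal/mol at ωB97M-V/def2-TZVP//B3LYP-D3(BJ)/ma-def2-SVP (with p functions on hydrogen) in a conductor-like polarizable continuum model of water, in electronic energy with zero-point energy, above the reactant at its lowest located minimum. Enthalpy comes next, with a barrier of 23.0 kcal/mol at ωB97M-V/def2-TZVP//B3LYP-D3(BJ)/ma-def2-SVP (with p functions on hydrogen) in a conductor-like polarizable continuum model of water, in enthalpy, above the reactant at its lowest located minimum. Free energy then brings a barrier of 21.9 kcal/mol at ωB97M-V/def2-TZVP//B3LYP-D3(BJ)/ma-def2-SVP (with p functions on hydrogen) in a conductor-like polarizable continuum model of water, in free energy (harmonic, 1 atm), above the reactant at its lowest located minimum. Treating the low modes differently gives a barrier of 21.8 kcal/mol at ωB97M-V/def2-TZVP//B3LYP-D3(BJ)/ma-def2-SVP (with p functions on hydrogen) in a conductor-like polarizable continuum model of water, in free energy (low modes after Grimme, 1 atm), above the reactant at its lowest located minimum. The standard state is the next thing to change, and the step then has a barrier of 21.9 kcal/mol at ωB97M-V/def2-TZVP//B3LYP-D3(BJ)/ma-def2-SVP (with p functions on hydrogen) in a conductor-like polarizable continuum model of water, in free energy (harmonic, 1 M), above the reactant at its lowest located minimum. The same change applied to the other treatment gives a barrier of 21.8 kcal/mol at ωB97M-V/def2-TZVP//B3LYP-D3(BJ)/ma-def2-SVP (with p functions on hydrogen) in a conductor-like polarizable continuum model of water, in free energy (low modes after Grimme, 1 M), above the reactant at its lowest located minimum.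

The remaining question is where the count starts. That zero can also be the end of the path itself, and the step then shows a barrier of 25.0 kcal/mol at ωB97M-V/def2-TZVP//B3LYP-D3(BJ)/ma-def2-SVP (with p functions on hydrogen) in a conductor-like polarizable continuum model of water, in electronic energy, above the minimum at the reactant end of the path.

Finally, where does the step lead? The path has a reaction energy of 22.2 kcal/mol at B3LYP-D3(BJ)/ma-def2-SVP (with p functions on hydrogen) in a conductor-like polarizable continuum model of water, in electronic energy, between the minima at the two ends of the path. It also has a reaction energy of 22.8 kcal/mol at ωB97M-V/def2-TZVP//B3LYP-D3(BJ)/ma-def2-SVP (with p functions on hydrogen) in a conductor-like polarizable continuum model of water, in electronic energy, between the minima at the two ends of the path. The step shows a reaction energy of 26.9 kcal/mol at ωB97M-V/def2-TZVP//B3LYP-D3(BJ)/ma-def2-SVP (with p functions on hydrogen) in a conductor-like polarizable continuum model of water, in electronic energy, between the separate, relaxed molecules of the two sides. The blind forecast of -8.0 kcal/mol for the reaction energy in electronic energy between the separate, relaxed molecules of the two sides at ωB97M-V/def2-TZVP//B3LYP-D3(BJ)/ma-def2-SVP (with p functions on hydrogen) in a conductor-like polarizable continuum model of water proved 34.9 kcal/mol too low.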